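Notes to self, starting with what hangs on each end of the two molecules, straight from the drawing: `C1CC1/[CH:6]=[S+:5]/[O-:8].FC(F)(F)[C:9]#[C:2]C(F)(F)F>>FC(F)(F)[C:9]1=[C:2](C(F)(F)F)[O:8][S:5][C@H:6]1C1CC1`. As drawn, from left to right, this step is a 1,3-dipolar cycloaddition of a sulfine (a thiocarbonyl oxide) to an alkyne.

In the sulfine `C1CC1/[CH:6]=[S+:5]/[O-:8]`, the chain of reacting atoms runs C6, S5, O8. C6 carries one hydrogen and a cyclopropyl group, and that three-membered ring is joined straight to C6. S5 has the formal plus charge and carries no substituent beyond C6 and O8. O8 has the formal minus charge and is a bare terminal atom. The alkyne `FC(F)(F)[C:9]#[C:2]C(F)(F)F` has C9 and C2 as its triple-bonded carbons, and each of them bears one trifluoromethyl group and nothing else. Neither alkyne carbon has a hydrogen.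

Now the bonds. C6 is joined to C9 in the product, so C6-C9 forms. O8 is joined to C2, so O8-C2 forms. C6-S5 is double in the sulfine and drops to a single bond. C9-C2 is triple in the alkyne and drops to a double bond. The formal charges on S5 and O8 are absent from the product as drawn. The cyclopropyl group, the hydrogen on C6 and both trifluoromethyl groups are spectators in the drawing.

The product `FC(F)(F)[C:2]1=[C:9](C(F)(F)F)[C@H:6](C2CC2)[S:5][O:8]1` has a new five-membered ring holding C9, C2, O8, S5 and C6. C6 is now a stereocentre bearing hydrogen, the cyclopropyl group, S5 and C9. C2 now bears O8, and C9 bears C6, each beside its trifluoromethyl group.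

Both barriers are electronic energies in the gas phase, counted from the separated molecules, on geometries from B3LYP-D3(BJ)/def2-SVP. The barrier of this step: 2.4 kcal/mol at B3LYP-D3(BJ)/def2-SVP; 12.2 kcal/mol at B3LYP-D3(BJ)/def2-TZVP; the move, +9.8 kcal/mol. That move has a median of +8.2 kcal/mol in its class (511 steps computed alike) and runs from +6.9 kcal/mol to +9.8 kcal/mol in eight of ten: this step lies at the upper edge of that span. For a next step of this class computed alike: add the class's median to the barrier at B3LYP-D3(BJ)/def2-SVP and allow for 1.6 kcal/mol: so near the sum came to the barrier at B3LYP-D3(BJ)/def2-TZVP in eight of ten or more of these steps. Tried on this step: 10.6 kcal/mol expected, 12.2 kcal/mol found at B3LYP-D3(BJ)/def2-TZVP: off by 1.6 kcal/mol, inside the allowance.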